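`COc1ccc([C@@H:4]2[CH:1]=[C:7](C(F)(F)F)[O:5]2)cc1>>COc1ccc(/[CH:4]=[CH:1]/[C:7](C(F)(F)F)=[O:5])cc1`

`C[Si](C)(C)[C@H:4]1[CH:1]=[C:7](C(F)(F)F)[O:5]1>>C[Si](C)(C)/[CH:4]=[CH:1]/[C:7](C(F)(F)F)=[O:5]`

Read from left to right, both reactions drawn here are of one class: each is a four-electron ring opening of a 2H-oxete.

The single change between the two structures is the group on C4: a 4-methoxyphenyl group in the 4-methoxyphenyl member, a trimethylsilyl group in the trimethylsilyl member. The 4-methoxyphenyl member binds C4 through a carbon of its benzene ring, with the methoxy group para to that carbon. The trimethylsilyl member binds C4 through silicon, which carries three methyl groups.

Each reactant is a four-membered ring of three carbon atoms and one oxygen atom, with one double bond in the ring. In both members the ring runs from C4 through C1 and C7 to O5 and back to C4. C1 and C7 share the double bond, C1 and C4 each bear one hydrogen, and C7 carries a trifluoromethyl group.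

The bond changes as drawn are the same in both members. O5-C4 breaks and the ring opens; no bond forms between atoms that stood apart. C1-C4 rises to a double bond, C7-C1 drops to a single bond, and O5-C7 rises to a double bond. The varied group sits directly on C4, one end of the bond that breaks, and it remains there in the product.

The products are open-chain trifluoromethyl ketones with C7 as the carbonyl carbon. The double bond between C1 and C4 is drawn trans.

Electronic energy and the level B3LYP-D3(BJ)/def2-SVP hold for every barrier here; both members' barriers are counted from the reactant at its lowest located minimum; gaps of 1.0 kcal/mol or less are left uncalled; one set of geometries, from the gas phase, serves both media. The barriers in the gas phase are 12.4 kcal/mol for the 4-methoxyphenyl member and 25.5 kcal/mol for the trimethylsilyl member; between the two lies a gap of 13.1 kcal/mol, the 4-methoxyphenyl member being the lower. The 4-methoxyphenyl member comes to a barrier of 10.9 kcal/mol in a conductor-like polarizable continuum model of toluene, the trimethylsilyl member to one of 24.7 kcal/mol: the two lie 13.8 kcal/mol apart, and the 4-methoxyphenyl member has the lower barrier. The change from the gas phase to the conductor-like model of toluene moves the 4-methoxyphenyl member's barrier by -1.5 kcal/mol and the trimethylsilyl member's by -0.8 kcal/mol: the gap (the trimethylsilyl member's barrier less the 4-methoxyphenyl member's) goes from +13.1 kcal/mol to +13.8 kcal/mol and so moves by 0.7 kcal/mol. For the 368 pairs counted in this class, which 264 reactions make up, the median size of a barrier's move is 1.0 kcal/mol, that of a gap's move 0.2 kcal/mol; 0.5 kcal/mol or less holds for eight of ten gaps; where the gap is called in the gas phase, in 296 pairs, the order holds in the conductor-like model of toluene in 289, turns in none and is too close to call in 7; this pair is among those counted. If a further pair of this class is in question, carry the gap over from the gas phase to the conductor-like model of toluene unchanged and allow 0.5 kcal/mol, which covers eight cases of ten; the barriers themselves move at least twice as far: 1.0 kcal/mol in the median against 0.2 kcal/mol; these numbers are on the change of medium alone, not on how true the continuum model is. For this pair the gap's move is 0.7 kcal/mol: beyond the 0.5 kcal/mol of eight in ten; the 4-methoxyphenyl member has the lower barrier in the gas phase and in the conductor-like model of toluene alike: the order holds.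

How often such an estimate holds was counted on some computed cases of the class; for further cases it may hold less often.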